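`CC[C:1]#[N+:4][N-:6]C.C/[CH:9]=[CH:8]\OC(F)(F)F`

C1-C8 and N6-C9 are the two bonds that have to be made in `CC[C:1]#[N+:4][N-:6]C.C/[CH:9]=[CH:8]\OC(F)(F)F>>CC[C:1]1=[N:4][N:6](C)[C@@H:9](C)[C@H:8]1OC(F)(F)F`. Nothing has to be broken outright: C8-C9 drops to a single bond, and C1-N4, drawn triple on the left, is drawn double on the right. C1 carries an ethyl group and N6 a methyl group, while C8 carries the trifluoromethoxy group and C9 a methyl group. A ring of five atoms closes through C1, N4, N6, C9 and C8. As drawn, from left to right, this step is a 1,3-dipolar cycloaddition of a nitrile imine to an alkene.

How high is the barrier of this step? What number does it take in each kind of energy, and what number at each level of theory on the same geometries? Here the level is ωB97M-V/def2-TZVP//B3LYP-D3(BJ)/def2-SVP in the gas phase, energies are told in electronic energy and a barrier is measured from the separated molecules, save where something else is named. The calculation finds a 6.6 kcal/mol barrier in electronic energy above the separated molecules at ωB97M-V/def2-TZVP//B3LYP-D3(BJ)/def2-SVP in the gas phase.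

Vibration is the next term to bring in. Zero-point energy is the vibrational energy that a molecule keeps even in its lowest vibrational state. With this term, the saddle point stands at a 7.3 kcal/mol barrier in electronic energy with zero-point energy above the separated molecules at ωB97M-V/def2-TZVP//B3LYP-D3(BJ)/def2-SVP in the gas phase. The barrier, counted from the separated molecules, moves by 0.7 kcal/mol when electronic energy with zero-point energy takes the place of electronic energy at B3LYP-D3(BJ)/def2-SVP in the gas phase: the two values count as about the same. Next comes a 6.9 kcal/mol barrier in enthalpy above the separated molecules at ωB97M-V/def2-TZVP//B3LYP-D3(BJ)/def2-SVP in the gas phase. Free energy is the next kind, and the step carries a 20.7 kcal/mol barrier in free energy (harmonic, 1 atm) above the separated molecules at ωB97M-V/def2-TZVP//B3LYP-D3(BJ)/def2-SVP in the gas phase. The barrier, counted from the separated molecules, rises by 14.1 kcal/mol when free energy (harmonic, 1 atm) takes the place of electronic energy at B3LYP-D3(BJ)/def2-SVP in the gas phase. With the treatment of the low modes changed, the saddle point stands at a 21.3 kcal/mol barrier in free energy (low modes after Grimme, 1 atm) above the separated molecules at ωB97M-V/def2-TZVP//B3LYP-D3(BJ)/def2-SVP in the gas phase. With the standard state changed as well, the two treatments stand at an 18.8 kcal/mol barrier in free energy (harmonic, 1 M) above the separated molecules at ωB97M-V/def2-TZVP//B3LYP-D3(BJ)/def2-SVP in the gas phase and a 19.4 kcal/mol barrier in free energy (low modes after Grimme, 1 M) above the separated molecules at ωB97M-V/def2-TZVP//B3LYP-D3(BJ)/def2-SVP in the gas phase.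

The geometries now stay fixed and the level of theory changes: level after level on the same structures (the saddle point and the minima on both sides, from B3LYP-D3(BJ)/def2-SVP), the barrier in electronic energy above the separated molecules in the gas phase reads 2.9 kcal/mol at B3LYP-D3(BJ)/def2-SVP, 2.7 kcal/mol at PBE0-D3(BJ)/def2-SVP, 5.4 kcal/mol at ωB97X-D/def2-SVP and 6.6 kcal/mol at ωB97M-V/def2-TZVP. Taken one at a time, going from B3LYP-D3(BJ)/def2-SVP to PBE0-D3(BJ)/def2-SVP//B3LYP-D3(BJ)/def2-SVP, in electronic energy in the gas phase, moves the barrier, counted from the separated molecules, by 0.2 kcal/mol: the two values count as about the same. In the second comparison, going from B3LYP-D3(BJ)/def2-SVP to ωB97X-D/def2-SVP//B3LYP-D3(BJ)/def2-SVP, in electronic energy in the gas phase, raises the barrier, counted from the separated molecules, by 2.5 kcal/mol.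

The step carries a -58.0 kcal/mol reaction energy in electronic energy between the minima at the two ends of the path at B3LYP-D3(BJ)/def2-SVP in the gas phase. The ring closure shows a -65.4 kcal/mol reaction energy in electronic energy between the minima at the two ends of the path at ωB97M-V/def2-TZVP//B3LYP-D3(BJ)/def2-SVP in the gas phase.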